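`COC(OC)[C@@:8]1(C)[CH2:1][O:3][C:6]1=O`

The carbon C8 carries a methyl group and a dimethoxymethyl group, and it stands in a ring, bonded to the carbonyl carbon C6; the reaction as drawn is `COC(OC)[C@@:8]1(C)[CH2:1][O:3][C:6]1=O>>COC(OC)[C:8](C)=[C:6]=O.[CH2:1]=[O:3]`.

The step drawn here, read from left to right, is a [2+2] cycloreversion of a beta-lactone to a ketene and a carbonyl compound.

The reactant `COC(OC)[C@@:8]1(C)[CH2:1][O:3][C:6]1=O` has a four-membered ring made of C8, C1, O3 and C6. C6 is the carbonyl carbon of the lactone: it holds its outer oxygen by a double bond and has single bonds to the ring oxygen O3 and to C8. C1 is a methylene carbon with two hydrogens, placed between C8 and O3. C8 has no hydrogen: its four bonds go to C1, C6, the methyl carbon and the acetal carbon of the dimethoxymethyl group. That acetal carbon holds two methoxy groups and one hydrogen; it is bonded to C8 and stands outside the bonds that change. With four different groups on it, C8 is a stereocentre in the lactone as drawn. O3 bears nothing beyond C1 and C6.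

Two ring bonds break, C8-C1 and O3-C6, and the ring opens into two molecules. C8-C6 rises to a double bond, giving the ketene `COC(OC)[C:8](C)=[C:6]=O`: C6 now has two double bonds, one to C8 and one to its outer oxygen, while C8 bears the methyl group and the dimethoxymethyl group and is no stereocentre any more. C1-O3 rises to a double bond, and this pair, with the two hydrogens on C1, is formaldehyde `C=O`.

B3LYP-D3(BJ)/def2-SVP, gas phase, for energies, geometries and harmonic frequencies alike; in this class one molecule passes through the saddle point, and both barriers count from the reactant at its lowest located minimum.

The energy that vibrations keep at absolute zero, the zero-point energy, differs between starting point and saddle point: that difference is added.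

This reaction's barrier: 59.3 kcal/mol in electronic energy, 55.8 kcal/mol with zero-point energy; the correction is -3.5 kcal/mol.

Over 166 counted reactions of the class: a median of -3.0 kcal/mol, -3.5 kcal/mol to -2.6 kcal/mol for four in five.

What to try on a further reaction of the class: take off 3.0 kcal/mol, allow a margin of 0.5 kcal/mol; at least four cases in five stayed inside that.

Here: 59.3 kcal/mol less 3.0 kcal/mol leaves 56.3 kcal/mol, against 55.8 kcal/mol computed: 0.5 kcal/mol apart, inside the margin.

How often such an estimate holds was counted on some computed cases of the class; for further cases it may hold less often.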